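Student: What happens when these two molecules meet, and how high is the barrier?

Tutor: Start with the drawing, `FC(F)[C:7]#[N+:1][S-:2].C/[CH:6]=[N:9]/c1ccccc1>>C[C@@H:6]1[S:2][N:1]=[C:7](C(F)F)[N:9]1c1ccccc1`. Here, partner A is `FC(F)[C:7]#[N+:1][S-:2]`, which bears N1, S2 and C7, and partner B is `C/[CH:6]=[N:9]/c1ccccc1`, which bears C6 and N9. Look at the reacting atoms and their neighbours. C7 carries a difluoromethyl group and a triple bond to N1. N1 bears a formal positive charge, and S2, bonded to it, a formal negative one. C6 carries a methyl group and one hydrogen, and a double bond ties it to N9, which carries a phenyl group.

The step drawn here, read from left to right, is a 1,3-dipolar cycloaddition of a nitrile sulfide to an imine.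

Now compare the two sides. Two bonds form, C7-N9 and S2-C6. The product holds a ring of five atoms. N9-C6 drops to a single bond, and C7-N1 is drawn triple on the left and double on the right. That leaves several open questions. What do the two new bonds look like at the transition state? Which partner gives electrons? What does each partner pay to change shape? Where does the energy go?

Take the geometry to begin with. The saddle point shows lengths of 1.98 Å for C7-N9 and 2.99 Å for S2-C6 at the transition state. Compare C7-N9 at 1.39 Å at the product end of the path and S2-C6 at 1.86 Å.

Lengths are one measure, and bond orders are another: charges are IAO charges and bond orders are Wiberg bond orders in the IAO basis, at B3LYP-D3(BJ)/def2-SVP. How far has each new bond come? Here, the bond order of S2-C6 at the transition state, 0.17, is smaller than that of C7-N9, 0.34. In terms of progress, C7-N9 has covered 30% of the way to its product bond order at the transition state, and S2-C6 has covered 17% of the way to its product bond order. The two old bonds stand at C7-N1 with a bond order of 2.18 and N9-C6 with a bond order of 1.68. Where on the path does this point lie? On average the two forming bonds stand at 24% of their change in bond order, and the transition state is early.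

Which way do the electrons go? In the calculation, partner B has given up 0.14 e of charge at the transition state, and partner A has taken up 0.14 e of charge at the transition state.

Now we turn to energies, and what follows is electronic energy at PBE0-D3(BJ)/def2-TZVP on geometries from B3LYP-D3(BJ)/def2-SVP in the gas phase wherever nothing else is named, with each barrier counted from the separated molecules. The frontier orbitals come with their own figures: the gap from the HOMO of partner A to the LUMO of partner B at B3LYP-D3(BJ)/def2-SVP, 5.7 eV, is larger than the gap from the HOMO of partner B to the LUMO of partner A at B3LYP-D3(BJ)/def2-SVP, 4.7 eV.

What does the change of shape cost each partner? The computed answer is that the electronic distortion energy of partner A at B3LYP-D3(BJ)/def2-SVP in the gas phase, 14.6 kcal/mol, is larger than that of partner B, 1.5 kcal/mol. Against those costs stands an electronic interaction energy of -21.4 kcal/mol between the two distorted partners at the transition state at B3LYP-D3(BJ)/def2-SVP in the gas phase.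

How high is the barrier, then? The calculation has a barrier in electronic energy above the complex of the two partners at PBE0-D3(BJ)/def2-TZVP//B3LYP-D3(BJ)/def2-SVP in the gas phase that comes to 7.4 kcal/mol. Beside it stands a barrier in electronic energy above the separated molecules at PBE0-D3(BJ)/def2-TZVP//B3LYP-D3(BJ)/def2-SVP in the gas phase that comes to -2.0 kcal/mol.

Counted from the separated molecules this barrier is negative: the two first bind to a complex 9.4 kcal/mol below them, and the saddle point still lies below where they started.

And where does the step end? The ring product lies at a reaction energy of -52.2 kcal/mol in electronic energy between the separate, relaxed molecules of the two sides at PBE0-D3(BJ)/def2-TZVP//B3LYP-D3(BJ)/def2-SVP in the gas phase.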